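Two molecules meet, and the fork lies in how they line up. The three-atom partner is `[CH:4]#[N+:2][NH-:9]`, with a carbon end C4, a central N2 and a nitrogen end N9 that bears one hydrogen. The alkene is `C/[CH:1]=[CH:7]/C#N`: C1 carries the methyl group and C7 carries the cyano group. Either end of the first partner can meet either alkene carbon. On the cyano-bearing carbon at carbon path, C4-C7 forms and N9-C1 forms, giving `C[C@@H:1]1[NH:9][N:2]=[CH:4][C@H:7]1C#N`. On the cyano-bearing carbon at nitrogen path, C4-C1 forms and N9-C7 forms, giving `C[C@@H:1]1[CH:4]=[N:2][NH:9][C@H:7]1C#N`. Both products are rings of five atoms, with the methyl group and the cyano group on neighbouring ring carbons. What differs is the neighbour of the cyano-bearing carbon in the ring: C4 in one product, N9 in the other.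

What has to be known before anything is said about the two paths? How far has each new bond come at its saddle point? Do the two new bonds of one path change evenly? How high is each barrier from the common starting point, and how wide is the gap between them?

A measure of progress is needed at the outset: by bond order is meant the Wiberg bond order in the IAO basis, at B3LYP-D3(BJ)/def2-SVP. Take the cyano-bearing carbon at carbon path. In each path the reacting atoms close a ring of five atoms at the saddle point. Here C4-C7 has made 25% of its change in bond order at the transition state of the cyano-bearing carbon at carbon path, and N9-C1 has made 28% of its change in bond order. How do these two stand to each other? By the criterion of the calculation, at the transition state of the cyano-bearing carbon at carbon path, N9-C1 and C4-C7 are about equally far along. A single index for the evenness of all the bond changes is also at hand, and this path shows a synchronicity of 0.95 at the transition state of the cyano-bearing carbon at carbon path.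

Now the other alignment, with the same questions. On it C4-C1 has made 31% of its change in bond order at the transition state of the cyano-bearing carbon at nitrogen path, while N9-C7 has made 20% of its change in bond order. The index of evenness for this alignment comes out as a synchronicity of 0.79 at the transition state of the cyano-bearing carbon at nitrogen path.

Where on the way from reactants to products do the saddle points lie? By the computed bond orders, the transition state is early in both paths.

Only now do energies enter, and a convention has to be fixed for them: energies are given in electronic energy at ωB97M-V/def2-TZVP//B3LYP-D3(BJ)/def2-SVP in the gas phase, unless something else is named, and a barrier is counted from the separated molecules. What does each ring closure release? Set side by side, the reaction energy in electronic energy between the separate, relaxed molecules of the two sides at ωB97M-V/def2-TZVP//B3LYP-D3(BJ)/def2-SVP in the gas phase on the cyano-bearing carbon at carbon path, -64.8 kcal/mol, is lower than that on the cyano-bearing carbon at nitrogen path, -63.2 kcal/mol. And the barriers from the common zero? The computed values say that the barrier in electronic energy above the separated molecules at ωB97M-V/def2-TZVP//B3LYP-D3(BJ)/def2-SVP in the gas phase on the cyano-bearing carbon at nitrogen path, 6.1 kcal/mol, and that on the cyano-bearing carbon at carbon path, 6.6 kcal/mol, are about the same.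

How wide is the gap, stated by itself? In the calculation, the barrier in electronic energy above the separated molecules at ωB97M-V/def2-TZVP//B3LYP-D3(BJ)/def2-SVP in the gas phase of the cyano-bearing carbon at carbon path and that of the cyano-bearing carbon at nitrogen path lie 0.5 kcal/mol apart, which counts as about the same. As for a verdict, the cyano-bearing carbon at nitrogen path and the cyano-bearing carbon at carbon path lie too close to name a winner.

What, then, sets the two saddle points apart? One question at a time. Is it the overall progress of the forming bonds? On that score, the mean share of their change in bond order that the two forming bonds have made at the transition state of the cyano-bearing carbon at nitrogen path, 26%, and that at the transition state of the cyano-bearing carbon at carbon path, 27%, are about the same. Is it the evenness of the bond changes? There, the synchronicity at the transition state of the cyano-bearing carbon at carbon path, 0.95, is larger than that at the transition state of the cyano-bearing carbon at nitrogen path, 0.79.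

One check remains for a sceptic: what do the barriers look like when the energies are taken at the level of the geometries themselves? In that case the barrier in electronic energy above the separated molecules at B3LYP-D3(BJ)/def2-SVP in the gas phase on the cyano-bearing carbon at nitrogen path, 2.4 kcal/mol, is lower than that on the cyano-bearing carbon at carbon path, 3.6 kcal/mol.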